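`N#[C:1][CH2:4][OH:3].C=C[C:7]#[N:2]`

Look at the ring in which everything happens, and walk round it with me: C1, C4, O3, H3, N2, C7, and back to C1. At the saddle point these six reacting atoms form a ring, and every bond that changes lies on it.

Who brings what? The hydroxy nitrile `N#[C:1][CH2:4][OH:3]` brings C1, C4, O3 and H3. The unsaturated nitrile `C=C[C:7]#[N:2]` brings C7 and N2, the two atoms of its cyano group. Now go round once more. C7-C1 forms, and N2-H3 forms. C4-C1 breaks, and O3-H3 breaks. C4-O3 rises to a double bond. C7-N2, drawn triple at the start, ends as a double bond. What do you hold at the end? Formaldehyde, `[CH2:4]=[O:3]`, and the imine `[H]/N=C(\C#N)C=C`, which now carries the cyano group that C4 gave up. The whole step reads `N#[C:1][CH2:4][OH:3].C=C[C:7]#[N:2]>>[O:3]=[CH2:4].C=C/[C:7](=[N:2]/[H])[C:1]#N`.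

The saddle point and the minima on both sides were optimised at B3LYP-D3(BJ)/def2-SVP. The two other levels are single points on those structures. So here are your questions. How high is the barrier? How many kcal/mol does it move when the level changes? And which way?

A convention is needed now: what follows is electronic energy at B3LYP-D3(BJ)/def2-SVP in the gas phase wherever nothing else is named, with each barrier counted from the separated molecules.

Shifts come ahead of totals. Take the next level by name, and you find that going from B3LYP-D3(BJ)/def2-SVP to M06-2X/def2-TZVP//B3LYP-D3(BJ)/def2-SVP, in electronic energy in the gas phase, raises the barrier, counted from the separated molecules, by 15.1 kcal/mol. And the third one? There, going from B3LYP-D3(BJ)/def2-SVP to ωB97M-V/def2-TZVP//B3LYP-D3(BJ)/def2-SVP, in electronic energy in the gas phase, raises the barrier, counted from the separated molecules, by 15.7 kcal/mol.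

Now the barriers themselves, in the same order of levels: with the saddle point and the minima on both sides kept as optimised at B3LYP-D3(BJ)/def2-SVP, the barrier in electronic energy above the separated molecules in the gas phase comes to 39.4 kcal/mol at B3LYP-D3(BJ)/def2-SVP, 54.5 kcal/mol at M06-2X/def2-TZVP and 55.1 kcal/mol at ωB97M-V/def2-TZVP.

What about the two sides of the equation? The geometry's own level yields a reaction energy of 5.1 kcal/mol in electronic energy between the separate, relaxed molecules of the two sides at B3LYP-D3(BJ)/def2-SVP in the gas phase. Next in line stands a reaction energy of 12.2 kcal/mol in electronic energy between the separate, relaxed molecules of the two sides at M06-2X/def2-TZVP//B3LYP-D3(BJ)/def2-SVP in the gas phase. The third level returns a reaction energy of 9.9 kcal/mol in electronic energy between the separate, relaxed molecules of the two sides at ωB97M-V/def2-TZVP//B3LYP-D3(BJ)/def2-SVP in the gas phase.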